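`c1ccc([C:3]#[N+:7][CH2-:8])cc1.COCC[C:9]#[CH:4]>>COCC[C:9]1=[CH:4][C:3](c2ccccc2)=[N:7][CH2:8]1`

`c1ccc([C:3]#[N+:7][CH2-:8])cc1.CCOC[C:9]#[CH:4]>>CCOC[C:9]1=[CH:4][C:3](c2ccccc2)=[N:7][CH2:8]1`

The pair shown is made of two reactions of a single class: each time, from left to right as drawn, a 1,3-dipolar cycloaddition of a nitrile ylide to an alkyne.

The single change between the two structures lies in the alkyne: the methylene carbon bonded to C9 carries a methoxymethyl group in the methoxymethyl member and an ethoxy group in the ethoxy member. On the left-hand side of each member stand two separate molecules. One is the same nitrile ylide in both members, with the atoms in the chain C3, N7, C8: a phenyl group on C3, a positive formal charge on N7 and a negative formal charge on the terminal methylene carbon C8. The other is a terminal alkyne, with the hydrogen on C4 and the ether chain on C9. On the right-hand side of each member stands one molecule, and it contains a five-membered ring. The ring atoms are C3, C4, C9, C8 and N7. Two new bonds are present there: C3-C4 forms and C8-C9 forms. No bond is gone as drawn. C4-C9 drops to a double bond, the carbon-nitrogen triple bond of the ylide appears as a double bond, and both formal charges are gone. The changed group stands on neither C9 nor any other atom whose bonds change. On each side it is attached to the methylene carbon next to C9. In the methoxymethyl member the oxygen is separated from C9 by two methylene carbons, and in the ethoxy member by one.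

At neither level is a structure relaxed again: reactants and products stand as optimised at B3LYP-D3(BJ)/def2-SVP; two reaction energies within 1.0 kcal/mol of each other are too close to call; otherwise the more negative one is named as the lower; one definition serves both members: right-hand side less left-hand side, taken between the separate, relaxed molecules of the two sides; neither the kind of energy nor the medium changes: each number is an electronic reaction energy in the gas phase. Taken at B3LYP-D3(BJ)/def2-SVP, the reaction energy is -94.7 kcal/mol in the methoxymethyl member's case and -95.5 kcal/mol in the ethoxy member's: a difference of 0.8 kcal/mol, too close to call. At B3LYP-D3(BJ)/def2-TZVP the methoxymethyl member shows a reaction energy of -87.8 kcal/mol, the ethoxy member one of -89.3 kcal/mol; the ethoxy member's reaction energy is the lower of the two, by 1.5 kcal/mol. The difference, the ethoxy member's reaction energy less the methoxymethyl member's, is itself a reaction energy: that of a formal exchange, the ethoxy member's reaction run forwards and the methoxymethyl member's run backwards. The step from B3LYP-D3(BJ)/def2-SVP to B3LYP-D3(BJ)/def2-TZVP changes the reaction energy of the methoxymethyl member by +6.9 kcal/mol and that of the ethoxy member by +6.2 kcal/mol; that takes the difference from -0.8 kcal/mol to -1.5 kcal/mol: a change of 0.7 kcal/mol. For this class the count runs over 330 pairs, which draw on 305 reactions: this change of level shifts a reaction energy by 5.7 kcal/mol and the difference within a pair by 0.3 kcal/mol, median sizes; in eight pairs out of ten the difference changes by at most 0.6 kcal/mol; a lower member is named at B3LYP-D3(BJ)/def2-SVP in 193 pairs; at B3LYP-D3(BJ)/def2-TZVP that member stays lower in 174, gives way in none, and the call is too close in 19; this pair was itself counted for the class. For one more pair from the class, take the difference as it stands at B3LYP-D3(BJ)/def2-SVP and use that value at B3LYP-D3(BJ)/def2-TZVP: eight pairs out of ten stay within 0.6 kcal/mol; in 174 of the 193 ranked pairs the lower member stays the same; for a single reaction energy the median shift is 5.7 kcal/mol: at least twice a difference's 0.3 kcal/mol; agreement between the two settings is counted; the accuracy of either level is a separate matter. Carried over unchanged, this pair's difference would be off by 0.7 kcal/mol, outside the 0.6 kcal/mol allowed; the call is too close at B3LYP-D3(BJ)/def2-SVP; at B3LYP-D3(BJ)/def2-TZVP the lower reaction energy belongs to the ethoxy member.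

How often such an estimate holds was counted on some computed cases of the class; for further cases it may hold less often.

The reaction energies are better taken from ωB97M-V/def2-TZVP, which on the same geometries gives -96.6 kcal/mol for the methoxymethyl member and -98.0 kcal/mol for the ethoxy member.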